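Start at the reactant end of the path, before any bond has started to change, with the whole step written out: `CO[C:1]1=[C:5]([N+](=O)[O-])[CH2:7][N:2]=[N:4][CH2:6]1>>CO[C:1]([C:5]([N+](=O)[O-])=[CH2:7])=[CH2:6].[N:2]#[N:4]`. As drawn, from left to right, this step is a retro-Diels-Alder loss of dinitrogen from a 3,6-dihydropyridazine to a diene.

Note to self, so I don't have to redo the numbering: walk round the reactant's ring as C1, C5, C7, N2, N4, C6 and back to C1. That is six ring atoms, four carbons and two nitrogens. C1 and C5 share the carbon-carbon double bond of the ring, and N2 and N4 share the nitrogen-nitrogen double bond. C7 and C6 are the two methylene carbons: C7 links C5 to N2, and C6 links C1 to N4. Each carries two hydrogens and nothing else.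

Now the groups. C1 carries a methoxy group, attached through its oxygen. C5 carries a nitro group, attached through the nitro nitrogen. These two substituents therefore sit on neighbouring ring atoms. N2 and N4 carry nothing beyond their ring bonds. The two bonds to nitrogen have different neighbours as drawn: C7-N2 starts from the methylene carbon attached to the nitro-bearing C5, while C6-N4 starts from the methylene carbon attached to the methoxy-bearing C1.

What changes: two bonds break, C7-N2 and C6-N4. That releases N2 and N4 as dinitrogen, and N2-N4 goes from the double bond of the ring to a triple bond. C7-C5 rises to a double bond, which makes C7 a methylene end. C1-C6 rises to a double bond, which makes C6 the other methylene end. C1-C5 drops to a single bond and becomes the central bond of the diene. Every bond that gains order already exists in the reactant, so no new connection appears between atoms that were apart.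

Atom check: of the six ring atoms, the four carbons stay as the chain C7, C5, C1, C6 and the two nitrogens leave. The methoxy group stays on C1, the nitro group stays on C5, and each methylene end keeps its two hydrogens.

So what I want from the path is this: at the saddle point, how far have C7-N2 and C6-N4 come, and where does that put this step among its own class?

Counted from the minimum at the reactant end of the path, the energies are electronic, at B3LYP-D3(BJ)/def2-SVP in the gas phase; how far a bond has come is measured by the share made of its change in Wiberg bond order from end to end of the path. 9.4 kcal/mol is the barrier, -35.4 kcal/mol the reaction energy. The saddle point has C7-N2 at 1.69 Å (bond order 0.68) and C6-N4 at 1.97 Å (bond order 0.51). At the saddle point the two breaking bonds have come 37% of their way on the mean; its class, 274 steps computed alike, has a median of 38%, with eight of ten from 35% to 41%: this step lies inside that span. Cut in two at their median reaction energy, -31.5 kcal/mol, these steps stand so: the more downhill half has its saddle points at a median of 38%, the other half at 39%: within a point of each other: in this class the two halves do not part; this step is of the more downhill half. Three classes, computed alike and ordered by their median reaction energies, each with that median and, behind it, the median of how far the bonds have come at its saddle points: this step's class, 274 steps: -31.5 kcal/mol, 38%; a [3,3]-sigmatropic rearrangement of an allylic cyanate or thiocyanate to an isocyanate or isothiocyanate, 162 steps: -29.8 kcal/mol, 38%; a Nazarov cyclisation, 34 steps: -2.8 kcal/mol, 45%. Within 3 points of the median of this step's class: there lie eight of ten or more of its steps, and so much a next step of the class has to allow for. On the same geometries the more reliable ωB97M-V/def2-TZVP gives this step a reaction energy of -41.8 kcal/mol. At ωB97M-V/def2-TZVP the median reaction energy for this step's class would be about -36 kcal/mol in place of -31.5 kcal/mol.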